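The forecaster had only the two drawn structures, the list of bonds that change, and the question being asked. It had no energy, no distance and no frequency from any calculation. The starting material is `Nc1ncccn1`, a six-membered ring with two ring nitrogens and an amino group on the carbon between them. The product is `NC1=[N+]=[C-]CC=N1`. With labels on the atoms that matter the step reads `Nc1nc[cH:1][cH:9][n:2]1>>NC1=[N+:2]=[C-:9][CH2:1]C=N1`.

What the drawings show is a hydrogen moving from one ring carbon to its neighbour. H9 starts on C9, the ring carbon bonded to the ring nitrogen N2. The bond C9-H9 breaks. The bond C1-H9 forms. C1 then carries two hydrogens, and C9 is left with two ring neighbours, C1 and N2, and is drawn with a negative formal charge next to a positive N2. The three reacting atoms C1, C9 and H9 make a ring of three at the transition state.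

The forecaster reasoned that the step would be costly on two counts. It thought that the delocalised ring would be interrupted once C1 became saturated. It also thought that a carbon with only two bonds would be expensive to make, and that donation from the neighbouring nitrogen should give back only part of that cost. The forecaster concluded that the product would lie high above the starting material. The barrier was expected to be the product energy plus an increment on top. From the high product the forecaster inferred that the saddle point would look like the product. The hydrogen was expected to bridge the two carbons, so both partial bonds should be stretched beyond an ordinary carbon-hydrogen bond. The forecaster held that the forming bond would be the tighter of the two.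

Now to the geometry that the calculation gives. In the starting ring it finds C9-H9 at 1.10 Å at the reactant end of the path, and in the product it finds C1-H9 at 1.10 Å at the product end of the path. Between these two ends lies the bridged arrangement, and the saddle point shows 1.25 Å for C1-H9 and 1.47 Å for C9-H9 at the transition state. That saddle point carries a single imaginary frequency of 1266i cm-1. As for what moves in that mode, of the stretching of the two forming and breaking bonds in the imaginary mode, C9-H9 makes up 72%.

Distances say where the hydrogen sits. How much bonding is left on each side is a separate question, and one convention is needed for it: by bond order is meant the Wiberg bond order in the IAO basis, by charge the IAO charge, at B3LYP-D3(BJ)/def2-SVP. The calculation gives C1-H9 with a bond order of 0.57 at the transition state and C9-H9 with a bond order of 0.32. Counted as progress, on average the two forming and breaking bonds stand at 63% of their change in bond order. The ring bonds on either side of C9 respond too, and the calculation gives C1-C9 with a bond order of 1.20 and C9-N2 with a bond order of 1.47. The moving hydrogen bears a charge of 0.14 e on H9 at the reactant end of the path and a charge of 0.23 e on H9 at the transition state. The carbon that it leaves bears a charge of 0.03 e on C9 at the reactant end of the path and a charge of -0.12 e on C9 at the transition state. On the course of the whole path, along the path the bonds change in one stage.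

That leaves the cost. For the energies, the level is ωB97M-V/def2-TZVP//B3LYP-D3(BJ)/def2-SVP in the gas phase and the energies are given in electronic energy, unless something else is named; a barrier is counted from the minimum at the reactant end of the path. The calculation gives the product a reaction energy of 77.1 kcal/mol in electronic energy between the minima at the two ends of the path at ωB97M-V/def2-TZVP//B3LYP-D3(BJ)/def2-SVP in the gas phase. For the climb to the bridged structure, three functionals were applied to one geometry, and the same saddle point gives a barrier in electronic energy above the minimum at the reactant end of the path in the gas phase of 97.0 kcal/mol at B3LYP-D3(BJ)/def2-SVP, 97.5 kcal/mol at M06-2X/def2-TZVP and 95.9 kcal/mol at ωB97M-V/def2-TZVP.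

The guesses can now be taken one at a time. On the forming bond: the blind forecast of 1.28 Å for C1-H9 at the transition state came out 0.03 Å too long, which counts as a hit. On the breaking bond: the forecast of 1.38 Å for C9-H9 came out 0.09 Å too short, which counts as a hit. On where the saddle point stands along the path: the blind forecast that the transition state would be late holds: the saddle point is late. On the height of the climb: the blind forecast of 77.0 kcal/mol for the barrier in electronic energy above the minimum at the reactant end of the path at ωB97M-V/def2-TZVP//B3LYP-D3(BJ)/def2-SVP in the gas phase came out 18.9 kcal/mol too low.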